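`C/[N+:1]([O-:8])=[CH:9]/c1cccs1.CS[C:5]#[CH:7]`

Look at the two partners as drawn. In one, the carbon C9 carries a hydrogen and a thiophene ring, and a double bond joins it to a positively charged nitrogen, N1, which also holds a methyl group and a negatively charged oxygen, O8. In the other, a triple bond joins C5, which carries a methylthio group, to C7, which carries a hydrogen. Here is the whole step: `C/[N+:1]([O-:8])=[CH:9]/c1cccs1.CS[C:5]#[CH:7]>>CS[C:5]1=[CH:7][O:8][N:1](C)[C@@H:9]1c1cccs1`. As drawn, from left to right, this step is a 1,3-dipolar cycloaddition of a nitrone to an alkyne.

What has to change? C9-C5 forms and O8-C7 forms. C9-N1 drops to a single bond, and C5-C7, triple as drawn on the left, stands double on the right. The two new bonds close a new ring of five atoms.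

So what is open? How high is the saddle point on the way there? When you say "the barrier", which number do you mean? And where does the step end?

Let us begin with the bare electronic energy. For everything that comes, unless something else is named, barriers are counted from the complex of the two partners and given in electronic energy, in the gas phase, at ωB97M-V/def2-TZVP//B3LYP-D3(BJ)/def2-SVP. For this step the calculation arrives at a barrier that comes to 19.5 kcal/mol above the complex of the two partners, in electronic energy at ωB97M-V/def2-TZVP//B3LYP-D3(BJ)/def2-SVP in the gas phase.

What happens once the vibrations enter? Take zero-point energy, and you have a barrier that comes to 19.8 kcal/mol above the complex of the two partners, in electronic energy with zero-point energy at ωB97M-V/def2-TZVP//B3LYP-D3(BJ)/def2-SVP in the gas phase. The next kind of energy is enthalpy, and there you find a barrier that comes to 18.7 kcal/mol above the complex of the two partners, in enthalpy at ωB97M-V/def2-TZVP//B3LYP-D3(BJ)/def2-SVP in the gas phase. Now go on to free energy, with every vibration treated as harmonic: the saddle point then stands at a barrier that comes to 22.9 kcal/mol above the complex of the two partners, in free energy (harmonic, 1 atm) at ωB97M-V/def2-TZVP//B3LYP-D3(BJ)/def2-SVP in the gas phase.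

Can the soft vibrations be handled another way? Yes. The treatment of low modes after Grimme places each vibration's entropy between that of a harmonic oscillator and that of a free rotor, and the softer the vibration, the closer to the rotor; zero-point energy and enthalpy stay harmonic. With it you get a barrier that comes to 21.5 kcal/mol above the complex of the two partners, in free energy (low modes after Grimme, 1 atm) at ωB97M-V/def2-TZVP//B3LYP-D3(BJ)/def2-SVP in the gas phase.

One choice remains, the standard state. Change it, and the harmonic treatment yields a barrier that comes to 22.9 kcal/mol above the complex of the two partners, in free energy (harmonic, 1 M) at ωB97M-V/def2-TZVP//B3LYP-D3(BJ)/def2-SVP in the gas phase. Grimme's treatment of the low modes, on that same standard state, yields a barrier that comes to 21.5 kcal/mol above the complex of the two partners, in free energy (low modes after Grimme, 1 M) at ωB97M-V/def2-TZVP//B3LYP-D3(BJ)/def2-SVP in the gas phase.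

And where does the step lead? The optimised path shows a reaction energy that comes to -33.6 kcal/mol between the minima at the two ends of the path, in electronic energy at B3LYP-D3(BJ)/def2-SVP in the gas phase. The step ends with a reaction energy that comes to -37.5 kcal/mol between the minima at the two ends of the path, in electronic energy at ωB97M-V/def2-TZVP//B3LYP-D3(BJ)/def2-SVP in the gas phase.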